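In `CC(=O)[N-:9]/[N+:2](C)=[N:3]/C.FC(F)(F)[C:5]#[CH:7]>>CC(=O)[N:9]1[N:2](C)[N:3](C)[C:5](C(F)(F)F)=[CH:7]1`, an acetyl group sits on N9, its carbonyl carbon bonded directly to that nitrogen, and methyl groups sit on N2 and on N3. As drawn, from left to right, this step is a 1,3-dipolar cycloaddition of an azimine to an alkyne. The azimine `C/[N:3]=[N+:2](\C)[N-:9]C(C)=O` is an open chain of three nitrogen atoms, N9, N2 and N3, joined in that order. N9 carries the formal negative charge and is joined to N2 by a single bond; N2 carries the formal positive charge and is joined to N3 by a double bond. N9 and N3 are the two ends of the chain. The alkyne `[CH:7]#[C:5]C(F)(F)F` has a carbon-carbon triple bond between C5 and C7. C5 carries the trifluoromethyl group, and C7 carries one hydrogen atom. The ends of the nitrogen chain meet the two alkyne carbons: N3 is paired with C5, the carbon bearing the trifluoromethyl group, and N9 is paired with C7, the carbon bearing hydrogen. The bond N3-C5 forms and the bond N9-C7 forms in the same step. Within the chain, N3-N2 drops to a single bond, and in the alkyne C5-C7 drops to a double bond. The product `CC(=O)[N:9]1[CH:7]=[C:5](C(F)(F)F)[N:3](C)[N:2]1C` is a neutral five-membered ring of three nitrogen atoms and two carbon atoms, in which N9 keeps the acetyl group, N3 its methyl group, C5 the trifluoromethyl group and C7 its hydrogen atom. Electronic energies in the gas phase, barriers from the separated molecules; both levels on geometries from B3LYP-D3(BJ)/def2-SVP. This step's barrier reads 9.7 kcal/mol at B3LYP/def2-SVP and 2.0 kcal/mol at B3LYP-D3(BJ)/def2-SVP, a move by -7.7 kcal/mol. Among the 255 steps of its class computed alike the median move is -8.8 kcal/mol; between -10.2 kcal/mol and -7.4 kcal/mol lie eight of ten: this step lies inside that span. The barrier at B3LYP/def2-SVP with the class's median added came within 1.4 kcal/mol of the barrier at B3LYP-D3(BJ)/def2-SVP in eight of ten or more of these steps: allow for as much on a next step of the class. On this step itself 9.7 kcal/mol with the median added gives 0.9 kcal/mol, 1.1 kcal/mol from the 2.0 kcal/mol at B3LYP-D3(BJ)/def2-SVP: within that allowance.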